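`C/[N+:4]([CH2-:5])=[CH:7]/[C:9](C)=[O:3].C[Se][CH:2]=[CH2:8]`

How high is the barrier of the step below, how long are its two forming bonds at the transition state, and what kind of transition state is it?

The forecaster thought that C5 would carry the negative charge of the ylide and be its nucleophilic end. It reasoned that C7 next to the carbonyl would be the more electrophilic end.

As drawn, from left to right, this step is a 1,3-dipolar cycloaddition of an azomethine ylide to an alkene.

Here partner A is `[CH2-:5]/[N+:4](C)=[CH:7]\[C:9](C)=[O:3]`, which bears O3, N4, C5, C7 and C9, and partner B is `[CH2:8]=[CH:2][Se]C`, which bears C2 and C8. In partner A, N4 bears a methyl group, C5 is a methylene end, and C7 carries the acetyl group through C9. In partner B, C2 bears the selenium and C8 is the terminal carbon. Two bonds form, C7-C8 and C5-C2. The product holds a five-membered ring. The transition state in question has the exo shape, with the acetyl carbonyl group s-cis to the N4-C7 double bond.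

The forecaster reasoned that the selenium lone pair would push electron density toward C8 and make that carbon nucleophilic. It expected C2 to bear a partial positive charge. The forecaster concluded that C7 and C8 would be the best charge match. It expected C7-C8 to be the shorter new bond at the transition state and C5-C2 the longer one. For the barrier, the forecaster judged that the acetyl group would stabilize partner A. It expected partner B to lack activation by an acceptor and the frontier orbital gap to be moderate. It also expected lost translational and rotational entropy to add a free energy cost in a bimolecular step. The forecaster expected both new bonds to be still long and pyramidalization to be slight at the transition state, so it judged the transition state to be early.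

The optimised structure has a C7-C8 distance of 2.48 Å at the transition state. The forecast of 2.20 Å for C7-C8 was 0.28 Å too short. At the other forming bond the calculation locates a C5-C2 distance of 2.19 Å. The forecast of 2.50 Å for C5-C2 was 0.31 Å too long. The closed ring then has a C7-C8 distance of 1.57 Å at the product end of the path and a C5-C2 distance of 1.55 Å.

On the shape of the route, the path runs in one stage. The saddle point has a single imaginary frequency of 394i cm-1. Of the stretching of the two forming bonds in the imaginary mode, C5-C2 makes up 72%.

Bond orders are Wiberg bond orders in the IAO basis and charges are IAO charges, at B3LYP-D3(BJ)/def2-SVP. How far have the bonds come by this measure? The forming pair shows C7-C8 with a bond order of 0.25 at the transition state and C5-C2 with a bond order of 0.39. The remaining bonds of the reacting frame show C8-C2 with a bond order of 1.55, C5-N4 with a bond order of 1.33 and C9-O3 with a bond order of 1.65. The two forming bonds have made 33% of their change in bond order on average, and the computed structure has a synchronicity of 0.80 at the transition state. Charge passes between the partners: partner A has given up 0.08 e of charge at the transition state, and partner B has taken up 0.08 e of charge at the transition state. The blind forecast that the transition state would be early holds: this is an early transition state.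

Now the energies. Energies are given in free energy (harmonic, 1 atm) at ωB97M-V/def2-TZVP//B3LYP-D3(BJ)/def2-SVP in the gas phase, unless something else is named, and a barrier is counted from the separated molecules. The reacting pair spends 12.2 kcal/mol of electronic energy to distort partner A into its transition-state shape at B3LYP-D3(BJ)/def2-SVP in the gas phase. It also spends 9.1 kcal/mol of electronic energy to distort partner B into its transition-state shape at B3LYP-D3(BJ)/def2-SVP in the gas phase. The two bent molecules meet with an electronic interaction energy of -20.5 kcal/mol between the two distorted partners at the transition state at B3LYP-D3(BJ)/def2-SVP in the gas phase. The step as a whole comes to a reaction energy of -37.5 kcal/mol in free energy (harmonic, 1 atm) between the separate, relaxed molecules of the two sides at ωB97M-V/def2-TZVP//B3LYP-D3(BJ)/def2-SVP in the gas phase. The climb to the transition state comes out as a barrier of 20.5 kcal/mol in free energy (harmonic, 1 atm) above the separated molecules at ωB97M-V/def2-TZVP//B3LYP-D3(BJ)/def2-SVP in the gas phase. The blind forecast of 23.0 kcal/mol for the barrier in free energy (harmonic, 1 atm) above the separated molecules at ωB97M-V/def2-TZVP//B3LYP-D3(BJ)/def2-SVP in the gas phase was 2.5 kcal/mol too high.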